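The forecaster thought first of the ethyl group on the amine nitrogen. The step as drawn is `C[N:6](O)[CH2:8][N:3](C)[CH2:4]C>>C[N:3]=[CH2:8].C[N:6](O)[CH2:4]C`.

What can be read off these structures? In the reactant the methylene carbon C8 joins N3 to N6. N3 also bears a methyl group and the ethyl group, which is attached through C4. N6 also bears a methyl group and a hydroxy group. On the product side C4 is bonded to N6, and C8 is doubly bonded to N3. C4-N6 forms, while C4-N3 and C8-N6 break. C8-N3 rises to a double bond. The reacting atoms form a ring of four atoms at the transition state.

How hard should this shift be? The forecaster reasoned that this would be a concerted four-centre rearrangement. The forecaster argued that a thermal alkyl shift across such an array would be electronically disfavoured. It thought that the migrating carbon would have to bind both nitrogens at once. The forecaster expected no lower path from the nitrogen lone pairs or the hydroxy group. The forecaster judged the ethyl carbon to be a poor migrating group compared with hydrogen.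

Where on the path should the transition state stand? The forecaster reasoned that the products would lie close in energy to the reactant, so that the step would be roughly thermoneutral. The forecaster concluded that the transition state would be central. The forecaster pictured C4-N3 and C4-N6 as both long and similar at that point; it expected C4-N3 to be marginally the longer.

How high is the climb? What follows is electronic energy at ωB97M-V/def2-TZVP on geometries from B3LYP-D3(BJ)/def2-SVP in the gas phase wherever nothing else is named, with each barrier counted from the minimum at the reactant end of the path. The computed path has an 89.3 kcal/mol barrier in electronic energy above the minimum at the reactant end of the path at ωB97M-V/def2-TZVP//B3LYP-D3(BJ)/def2-SVP in the gas phase. The blind forecast of 56.0 kcal/mol for the barrier in electronic energy above the minimum at the reactant end of the path at ωB97M-V/def2-TZVP//B3LYP-D3(BJ)/def2-SVP in the gas phase was 33.3 kcal/mol too low.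

What separates the two ends of the path? The calculation places an 11.2 kcal/mol reaction energy in electronic energy between the minima at the two ends of the path at ωB97M-V/def2-TZVP//B3LYP-D3(BJ)/def2-SVP in the gas phase between them. At this level, and between these minima, the step is more uphill than the roughly thermoneutral one that the forecaster expected.

What happens to the bond that leaves N3? The reactant has C4-N3 measuring 1.45 Å at the reactant end of the path, and the optimised saddle point has C4-N3 measuring 2.37 Å at the transition state. The forecast of 2.15 Å for C4-N3 was 0.22 Å too short.

And the new bond to N6? The product has C4-N6 measuring 1.46 Å at the product end of the path, and the saddle point has C4-N6 measuring 2.14 Å at the transition state. The forecast of 2.10 Å for C4-N6 was 0.04 Å too short, which counts as a hit. Set side by side, C4-N3 at the transition state, 2.37 Å, is longer than C4-N6, 2.14 Å.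

What of the other breaking bond, the one between the methylene carbon and N6? The reactant has C8-N6 measuring 1.48 Å at the reactant end of the path, and the saddle point has C8-N6 measuring 1.51 Å at the transition state.

How does the charge lie on the two nitrogens? By bond order is meant the Wiberg bond order in the IAO basis, by charge the IAO charge, at B3LYP-D3(BJ)/def2-SVP. On the amine nitrogen the path starts with -0.23 e on N3 at the reactant end of the path and reaches -0.48 e on N3 at the transition state. On the other nitrogen it starts with -0.08 e on N6 at the reactant end of the path and reaches 0.04 e on N6 at the transition state.

How far have the bonds come at the saddle point? The two bonds at the ethyl carbon appear as C4-N3 with a bond order of 0.39 and C4-N6 with a bond order of 0.38. The two bonds at the methylene carbon appear as C8-N6 with a bond order of 0.87 and C8-N3 with a bond order of 1.15. C4-N3 has made 61% of its change in bond order. C4-N6 has made 38% of its change in bond order. C8-N6 has made 9% of its change in bond order. The three forming and breaking bonds have made 36% of their change in bond order on average. The blind forecast that the transition state would be central does not hold: this is an early transition state.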